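In `C[N-:4][N+:7]#[C:9]C(F)(F)F.CC[C:1](C)=[CH2:8]>>CC[C@:1]1(C)[C:9](C(F)(F)F)=[N:7][N:4](C)[CH2:8]1`, a methyl group sits on N4 and a trifluoromethyl group on C9, while C1 carries a methyl and an ethyl group and C8 two hydrogens. As drawn, from left to right, this step is a 1,3-dipolar cycloaddition of a nitrile imine to an alkene. The nitrile imine `C[N-:4][N+:7]#[C:9]C(F)(F)F` brings a chain of three reacting atoms: N4, N7 and C9. N4 carries a formal negative charge and N7 a formal positive charge; N4 is joined to N7 by a single bond, and N7 to C9 by a triple bond. C9 bears no hydrogen, and its one other neighbour is the carbon of the trifluoromethyl group. The alkene `CC[C:1](C)=[CH2:8]` brings two reacting atoms joined by a double bond. C8 is a terminal methylene end, whereas C1 is the disubstituted end and bears no hydrogen. The two molecules are paired end to end: C9 with C1, and N4 with C8. The C9-C1 bond forms between the carbon that carries the trifluoromethyl group and the alkene carbon that carries the methyl and ethyl groups. The N4-C8 bond forms between the methyl-bearing nitrogen and the methylene end. In the same step, C9-N7 drops to a double bond and C1-C8 drops to a single bond. The product `CC[C@@:1]1(C)[CH2:8][N:4](C)[N:7]=[C:9]1C(F)(F)F` is neutral at every atom as drawn and holds a new five-membered ring closed by these two bonds; C1 is now a quaternary stereocentre, with a methyl group, an ethyl group, C8 and C9 as its four substituents. Electronic energies in the gas phase, barriers from the separated molecules; both levels on geometries from B3LYP-D3(BJ)/def2-SVP. Between M06-2X/def2-TZVP and ωB97M-V/def2-TZVP this step's barrier moves by -2.0 kcal/mol: from 11.2 kcal/mol to 9.2 kcal/mol. Of its class 173 steps are computed alike: for them that move has a median of -1.2 kcal/mol, and eight of ten lie between -1.7 kcal/mol and -0.7 kcal/mol: this step lies under the lower end of that span. What to allow for on a next step of this class computed alike: 0.5 kcal/mol around the barrier at M06-2X/def2-TZVP with the class's median added, as in eight of ten or more of these steps. For this step the sum is 10.0 kcal/mol and the barrier at ωB97M-V/def2-TZVP 9.2 kcal/mol: 0.8 kcal/mol apart, outside the allowance; without the median added the miss is 2.0 kcal/mol; this step is itself among the 173 steps counted.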